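A: Here is the step as drawn: `c1(ncccn1)NCc1ccc(CNc2ccc[c:8]([Cl:5])n2)cc1.[c:2]1(ccc(cc1)F)[O-:7]>>[Cl-:5].n1c(ccc[c:8]1[O:7][c:2]1ccc(cc1)F)NCc1ccc(cc1)CNc1ncccn1`. The forecaster thought the ring nitrogen next to C8 would activate that carbon, though only moderately.

B: Anything working against that?

A: The forecaster reasoned that the amino group on the other side of that nitrogen should oppose the activation.

B: What does the drawing itself commit us to?

A: The change drawn is an attack by an anionic nucleophile on a halogen-bearing aromatic carbon.

A: C8-O7 forms and Cl5-C8 breaks.

B: And how did the forecaster judge the nucleophile?

A: The forecaster judged the 4-fluorophenoxide a delocalized and fairly weak nucleophile. It reasoned that the bare anion would bind firmly to the substrate, and that giving up part of that binding would raise the barrier. It thought the substrate's groups could offer some support at the transition state. The forecaster concluded with one figure for the free energy barrier.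

B: What about the geometry of the saddle point?

A: The forecaster reasoned that chloride should leave more readily than phenoxide, so the step should release energy and the transition state should be not very late. It argued that a weak nucleophile on a poorly activated ring would need substantial bonding before chloride could depart. It expected C8-O7 at the saddle point to be longer than a normal aryl ether bond, and it expected Cl5-C8 to be moderately stretched beyond its normal length.

B: Then to the numbers. What is the setting?

A: Both energies and geometries were produced by OrbMol v2 (a neural network potential). Values are gas-phase free energy (low modes treated after Grimme, at 298 K and 1 atm), measured from the complex of both partners, except where stated.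

B: How do the two sides compare in energy?

A: The calculation yields a -19.2 kcal/mol reaction energy, from start to end of the path, with the products together as one complex.

B: And how high is the saddle point?

A: This step has a 24.8 kcal/mol barrier. The blind forecast of 24.0 kcal/mol for the barrier ended up 0.8 kcal/mol too low. The path was traced from one initial conformer.

B: What do the bonds look like at the transition state?

A: The charges and the Wiberg bond orders were taken from GFN2-xTB. The optimised structure has a bond order of 0.50 for C8-O7 in the transition state, a bond order of 0.85 for Cl5-C8 and a bond order of 1.23 for C2-O7.

B: Where has the charge gone?

A: The substrate has taken up charge at the saddle point, and the 4-fluorophenoxide has given up charge at the transition state.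

B: Now the lengths. Begin with the bond to chlorine.

A: The calculation places Cl5-C8 at 1.76 Å at the reactant end of the path and Cl5-C8 at 1.82 Å in the transition state. The guess of 2.10 Å for Cl5-C8 came out 0.28 Å too long.

B: And the bond to oxygen?

A: Here the computed structures show C8-O7 at 1.37 Å at the path's product end and C8-O7 at 1.77 Å at the saddle. The forecast of 1.85 Å for C8-O7 came out 0.08 Å too long. The potential was built to copy ωB97M-V/def2-TZVPD. A fit to DFT on related steps lowered the energy of the saddle point by three tenths of a kcal/mol.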